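Student: How high is the barrier for this ring expansion, and how far does the number depend on the level at which it is evaluated?

Tutor: Let us begin with the drawn structures. The reactant `C[C@:3]1([C:7]#[N:9])[NH:4][CH2:8]1` is a three-membered ring made of C3, N4 and C8. C3 carries a methyl group and a cyano group, whose carbon is C7 and whose nitrogen is N9. N4 bears one hydrogen, and C8 is a methylene group. The product `C[C:3]1=[C:7]=[N:9][CH2:8][NH:4]1` is a five-membered ring in which C3, C7, N9, C8 and N4 follow one another. To get from one drawing to the other, C3-C8 breaks and C8-N9 forms. The methylene carbon stays attached to N4 throughout and exchanges its ring carbon partner for the nitrogen of the cyano group. In the product drawing C7 holds two double bonds, one to C3 and one to N9, and both of them lie inside the ring.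

What does such a step cost, and where does the product lie relative to the reactant? Before any energy, the convention: barriers are counted from the minimum at the reactant end of the path; unless something else is named they are given in electronic energy, in the gas phase, at B3LYP-D3(BJ)/def2-SVP. The saddle point and the two minima beside it were optimised at that level, and every other level named below is a single point on those structures.

For the climb from the reactant minimum, the calculation finds a barrier of 91.7 kcal/mol in electronic energy above the minimum at the reactant end of the path at B3LYP-D3(BJ)/def2-SVP in the gas phase. The other end of the path is reached with a reaction energy of 40.3 kcal/mol in electronic energy between the minima at the two ends of the path at B3LYP-D3(BJ)/def2-SVP in the gas phase.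

What does the dispersion term contribute? Leaving it out gives a barrier of 92.2 kcal/mol in electronic energy above the minimum at the reactant end of the path at B3LYP/def2-SVP//B3LYP-D3(BJ)/def2-SVP in the gas phase. Stated as a shift, at B3LYP-D3(BJ)/def2-SVP, in electronic energy, the D3(BJ) dispersion term moves the barrier, counted from the minimum at the reactant end of the path, by 0.5 kcal/mol, which counts as about the same. For the two ends of the path the same level yields a reaction energy of 40.5 kcal/mol in electronic energy between the minima at the two ends of the path at B3LYP/def2-SVP//B3LYP-D3(BJ)/def2-SVP in the gas phase.

Now to the two levels with the triple-zeta basis set. What does each of them give? One of them returns a barrier of 94.3 kcal/mol in electronic energy above the minimum at the reactant end of the path at M06-2X/def2-TZVP//B3LYP-D3(BJ)/def2-SVP in the gas phase. Against the geometry's own level, in electronic energy in the gas phase, the change from B3LYP-D3(BJ)/def2-SVP to M06-2X/def2-TZVP//B3LYP-D3(BJ)/def2-SVP raises the barrier, counted from the minimum at the reactant end of the path, by 2.5 kcal/mol. It comes with a reaction energy of 45.6 kcal/mol in electronic energy between the minima at the two ends of the path at M06-2X/def2-TZVP//B3LYP-D3(BJ)/def2-SVP in the gas phase.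

The remaining level has a barrier of 92.6 kcal/mol in electronic energy above the minimum at the reactant end of the path at ωB97M-V/def2-TZVP//B3LYP-D3(BJ)/def2-SVP in the gas phase, along with a reaction energy of 41.7 kcal/mol in electronic energy between the minima at the two ends of the path at ωB97M-V/def2-TZVP//B3LYP-D3(BJ)/def2-SVP in the gas phase. As for its shift, in electronic energy in the gas phase, the change from B3LYP-D3(BJ)/def2-SVP to ωB97M-V/def2-TZVP//B3LYP-D3(BJ)/def2-SVP moves the barrier, counted from the minimum at the reactant end of the path, by 0.8 kcal/mol, which counts as about the same.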